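`C=[C:4]([C:9](C)=O)/[C:5](C)=[CH:2]\C`

Look at the ring in which the bonds change: at the saddle point the reacting atoms C9, C4, C5 and C2 close a ring of four atoms. Now read the starting material, `C=[C:4]([C:9](C)=O)/[C:5](C)=[CH:2]\C`. C4 carries a terminal methylene group and the acetyl group, whose carbonyl carbon is C9. C4 is joined to C5, which bears a methyl group, and C5 is drawn with a double bond to C2, which holds a hydrogen and a methyl group.

What has to happen to reach `C=[C:4]=[C:5](C)[CH:2](C)[C:9](C)=O`? The acetyl group moves across. C9-C4 breaks. C9-C2 forms. The carbon chain in between adjusts: C4-C5 rises to a double bond, and C5-C2 drops to a single bond. You can see what that leaves at C4. It keeps its double bond to the methylene group and acquires another one to C5, so the product is an allene, with the acetyl group now on C2.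

All of this is one step over one saddle point. That saddle point, and the minima on either side of it, were optimised at B3LYP-D3(BJ)/def2-SVP; each of the other levels is a single point on those structures.

Here are the questions for today. How high is the barrier for this acetyl shift? And what does the choice of level do to it? Before any energy, you need the convention: what follows is electronic energy at B3LYP-D3(BJ)/def2-SVP in the gas phase wherever nothing else is named, with each barrier counted from the minimum at the reactant end of the path.

Take the shifts one level after another, beginning with the same method minus its dispersion term. For that change, going from B3LYP-D3(BJ)/def2-SVP to B3LYP/def2-SVP//B3LYP-D3(BJ)/def2-SVP, in electronic energy in the gas phase, raises the barrier, counted from the minimum at the reactant end of the path, by 1.3 kcal/mol.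

Which level comes next? One with another name and another basis set: going from B3LYP-D3(BJ)/def2-SVP to M06-2X/def2-TZVP//B3LYP-D3(BJ)/def2-SVP, in electronic energy in the gas phase, raises the barrier, counted from the minimum at the reactant end of the path, by 1.1 kcal/mol.

And the remaining level? Here going from B3LYP-D3(BJ)/def2-SVP to ωB97M-V/def2-TZVP//B3LYP-D3(BJ)/def2-SVP, in electronic energy in the gas phase, raises the barrier, counted from the minimum at the reactant end of the path, by 2.7 kcal/mol.

Now you are ready for the barriers themselves, in that same order of levels. For this acetyl shift, keeping the structures of the saddle point and of the minima on both sides as B3LYP-D3(BJ)/def2-SVP gave them, the barrier in electronic energy above the minimum at the reactant end of the path in the gas phase is 71.7 kcal/mol at B3LYP-D3(BJ)/def2-SVP, 73.0 kcal/mol at B3LYP/def2-SVP, 72.8 kcal/mol at M06-2X/def2-TZVP and 74.4 kcal/mol at ωB97M-V/def2-TZVP.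

What about the other end of the path, the allene against the diene? The reaction energies belong in a paragraph of their own. On its own structures the calculation finds a 12.4 kcal/mol reaction energy in electronic energy between the minima at the two ends of the path at B3LYP-D3(BJ)/def2-SVP in the gas phase. With the dispersion term left off you get a 12.6 kcal/mol reaction energy in electronic energy between the minima at the two ends of the path at B3LYP/def2-SVP//B3LYP-D3(BJ)/def2-SVP in the gas phase. The next single point yields a 10.6 kcal/mol reaction energy in electronic energy between the minima at the two ends of the path at M06-2X/def2-TZVP//B3LYP-D3(BJ)/def2-SVP in the gas phase. The remaining one comes out as an 11.1 kcal/mol reaction energy in electronic energy between the minima at the two ends of the path at ωB97M-V/def2-TZVP//B3LYP-D3(BJ)/def2-SVP in the gas phase.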